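The bonds that have to be made and broken carry their atom labels in the reaction `C=[C:4](N[C:1](N)=[O:8])[C:9](C)=O>>C=[C:4]1N[C:1]1(N)[O:8][C:9](C)=O`. The steps classed with this one are steps that start from one molecule, taken from two public data sets and computed anew; they share one pattern of bonds with it: a carbon-carbon bond forms, a carbon-oxygen bond forms, a carbon-carbon bond breaks and a carbon-oxygen double bond becomes a single bond. In the steps of one class the same bonds change and the same ones share an atom; the members have at most 10 non-hydrogen atoms. C1-C4 and C9-O8 are the two bonds to form, C9-C4 is the bond to break, and C1-O8 drops to a single bond. The reactant `C=[C:4](N[C:1](N)=[O:8])[C:9](C)=O` is a urea. C1 is its carbonyl carbon, doubly bonded to O8; it bears an amino group and a second nitrogen, an N-H unit that links it to C4. C4 is an alkene carbon: it bears that nitrogen, a terminal methylene group joined by the double bond, and the acetyl carbon C9. C9 is a ketone carbonyl carbon and bears a methyl group and its own doubly bonded oxygen. At the saddle point the reacting atoms C1, C4, C9 and O8 form a ring of four atoms. New in the product `C=[C:4]1N[C:1]1(N)[O:8][C:9](C)=O` is a three-membered ring of C1, C4 and the nitrogen, with the methylene group exocyclic on C4. C1 now bears the amino group and O8, and the acetyl group stands on O8, giving an ester linkage at C1. Barriers from the minimum at the reactant end of the path, in electronic energy, in the gas phase, on geometries optimised at B3LYP-D3(BJ)/def2-SVP. From B3LYP/def2-SVP to B3LYP-D3(BJ)/def2-SVP this step's barrier goes from 92.6 kcal/mol to 92.5 kcal/mol: by -0.1 kcal/mol. The class's own record, 119 steps computed alike: a median move of -0.1 kcal/mol, eight of ten from -1.0 kcal/mol to +0.4 kcal/mol: this step lies inside that span. A small median move, -0.1 kcal/mol: the allowance is what to mind; for a next step of this class computed alike, add the class's median to its barrier at B3LYP/def2-SVP and allow 0.9 kcal/mol either way for the barrier at B3LYP-D3(BJ)/def2-SVP: the sum lay that near in eight of ten or more of the steps counted. With nothing added this step's barriers at B3LYP/def2-SVP and at B3LYP-D3(BJ)/def2-SVP lie 0.1 kcal/mol apart; once the median is added the distance is 0.0 kcal/mol (the sum: 92.5 kcal/mol): within the allowance. The 119 steps counted include this step.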